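`CCC[C:1]#[N+:3][S-:4].FC(F)[C:9]#[CH:8]`

Two bonds have to be made in this step, C1-C9 and S4-C8: `CCC[C:1]#[N+:3][S-:4].FC(F)[C:9]#[CH:8]>>CCC[c:1]1[n:3][s:4][cH:8][c:9]1C(F)F`. As drawn, from left to right, this step is a 1,3-dipolar cycloaddition of a nitrile sulfide to an alkyne. No bond has to break outright. C1-N3 and C9-C8 stay in place, but each is drawn triple on the left and sits in a ring on the right.

I take the partners one at a time. The left one is `CCC[C:1]#[N+:3][S-:4]`. A propyl chain sits on C1. C1 is tied to N3, which carries a plus charge. N3 is tied to S4, which carries a minus charge. So C1 and S4 are the two ends of this chain of three atoms. The other partner is `[CH:8]#[C:9]C(F)F`. C9 carries the difluoromethyl group. C8 is the end carbon and carries a hydrogen.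

Now the right side, `CCC[c:1]1[n:3][s:4][cH:8][c:9]1C(F)F`. The molecule has a five-membered ring. I walk round it: C1, N3, S4, C8, C9, and back to C1. That settles the mapping, and I commit to it. C1 bonds to C9, the carbon with the difluoromethyl group. S4 bonds to C8, the carbon with the hydrogen. The propyl chain stays on C1. The difluoromethyl group stays on C9 and keeps both its fluorines. So the two substituted ring carbons end up side by side.

What is open? Where on the path does the transition state lie? How high is it? How many stages does the path have? Where does each new bond reach the midpoint of its change?

I fix the terms now. Unless something else is named, an energy here is an electronic energy at B3LYP-D3(BJ)/def2-SVP in the gas phase, and a barrier is counted from the complex of the two partners. The charges are IAO charges and the bond orders are of Wiberg's kind, in the IAO basis.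

I start from the reactant end and walk toward the product end. The saddle point is my first stop. The transition state comes at 25% of the stretch of the path in which the bonds change. The atoms to look at there are the two pairs that must bond, C1 with C9 and S4 with C8. 25% into the stretch of the path in which the bonds change, the electronic energy at B3LYP-D3(BJ)/def2-SVP in the gas phase stands at 10.0 kcal/mol above the complex of the two partners; C1-C9 is 2.37 Å long (bond order 0.21), S4-C8 is 2.68 Å long (0.25).

How high is the saddle point? The step has a 10.0 kcal/mol barrier in electronic energy above the complex of the two partners at B3LYP-D3(BJ)/def2-SVP in the gas phase. Beside it stands a 13.1 kcal/mol barrier in electronic energy above the complex of the two partners at ωB97M-V/def2-TZVP//B3LYP-D3(BJ)/def2-SVP in the gas phase. Judged by how far the bond changes have come, the transition state is early.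

And the number of stages? The path has a single stage.

Next I look for the midpoint of each new bond's change. C1-C9 reaches half of its change at 49% of the stretch of the path in which the bonds change, and S4-C8 reaches half of its change at 51% of that stretch.

Then I go to the tail of the stretch and look at the same two pairs of atoms once more. 99% into the stretch of the path in which the bonds change, the electronic energy at B3LYP-D3(BJ)/def2-SVP in the gas phase stands at 67.3 kcal/mol below the complex of the two partners; C1-C9 is 1.48 Å long (bond order 1.15), S4-C8 is 1.87 Å long (1.13). The point at 99% of that stretch is not the path's end: its energy stands 9.0 kcal/mol above the minimum at the product end of the path. The calculation finds a reaction energy in electronic energy between the minima at the two ends of the path at B3LYP-D3(BJ)/def2-SVP in the gas phase that comes to -76.3 kcal/mol.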